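`C1COC(/[C:1](=[O+:6]/[O-:5])[CH:4]2OCCO2)O1>>C1COC([C:1]([O:6][OH:5])=[C:4]2OCCO2)O1`

`C1CC(/[C:1](=[O+:6]/[O-:5])[CH:4]2CCC2)C1>>C1CC([C:1]([O:6][OH:5])=[C:4]2CCC2)C1`

As drawn, from left to right, either reaction is a 1,4-shift of a hydrogen from the syn alkyl group of a carbonyl oxide to its end oxygen.

Both reactions share one reacting core. Each reactant is a carbonyl oxide: C1 carries a double bond to O6, and O6 bears the formal positive charge and is joined to the terminal oxygen O5, which bears the formal negative charge. C1 also carries two identical ring substituents, one of them attached through C4, the ring carbon that holds H4. In both reactions H4-O5 forms and H4-C4 breaks. As drawn, C4-C1 rises to a double bond and C1-O6 drops to a single bond. The group changed from one member to the other is the remaining substituent on C1; it stands directly on an atom whose drawn bonds change, next to C4 and O6. In the 1,3-dioxolan-2-yl member this group is a five-membered ring holding two oxygen atoms, attached through the carbon between them; in the cyclobutyl member it is a four-membered ring of carbon atoms. The ring that holds C4 is of that same kind in each molecule. Each product is an uncharged alkene, with a hydroperoxy group attached through O6 to C1 beside the changed group, and with C4 as the other alkene carbon.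

A gap is called only where it is larger than 1.0 kcal/mol; the geometries come from B3LYP-D3(BJ)/def2-SVP for both kinds of energy, the harmonic frequencies from the same level; the numbers compared are barriers at B3LYP-D3(BJ)/def2-SVP in the gas phase; for either member a barrier is the height above the reactant at its lowest located minimum; the zero-point-corrected energy is the electronic energy plus the zero-point energy of the harmonic vibrations.

In electronic energy the barrier is 22.7 kcal/mol for the 1,3-dioxolan-2-yl member and 17.0 kcal/mol for the cyclobutyl member; the cyclobutyl member's is the lower by 5.7 kcal/mol.

The barriers in the zero-point-corrected energy are 19.4 kcal/mol for the 1,3-dioxolan-2-yl member and 14.3 kcal/mol for the cyclobutyl member; between the two lies a gap of 5.1 kcal/mol, the cyclobutyl member being the lower.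

Going from electronic energy to the zero-point-corrected energy, the barrier of the 1,3-dioxolan-2-yl member moves by -3.3 kcal/mol, that of the cyclobutyl member by -2.7 kcal/mol: the gap (the cyclobutyl member's barrier less the 1,3-dioxolan-2-yl member's) goes from -5.7 kcal/mol to -5.1 kcal/mol and so moves by 0.6 kcal/mol.

Over 82 counted pairs, made of 38 reactions of this class, the median size of a barrier's move is 2.7 kcal/mol, that of a gap's move 0.2 kcal/mol; 0.4 kcal/mol or less is the move of eight gaps in ten; where the gap is called in electronic energy, in 54 pairs, the order holds in the zero-point-corrected energy in 52, turns in none and is too close to call in 2; this pair is among those counted.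

When a further pair of the class is taken up, take the gap in electronic energy as the estimate of the gap in the zero-point-corrected energy, usually to within 0.4 kcal/mol; the barriers themselves move at least twice as far: 2.7 kcal/mol in the median against 0.2 kcal/mol; how true the harmonic treatment is lies outside these numbers.

Worked on this pair: a move of 0.6 kcal/mol, beyond the allowance of 0.4 kcal/mol; and the order stands: the lower barrier is the cyclobutyl member's in electronic energy and in the zero-point-corrected energy.

How often such an estimate holds was counted on some computed cases of the class; for further cases it may hold less often.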